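What could the forecaster see? Only the structures, the bonds that change, the level and the medium. It saw no number from the calculation. I write the reaction down first: `C1(C)(Oc2c(cc(cc2)C#N)[C@H]([C@@H]1O)[N:1]1CCCC1)C.C(=O)([CH2:3][Cl:2])NC>>C(c1ccc2OC(C)(C)[C@@H](O)[C@H]([N+:1]3([CH2:3]C(=O)NC)CCCC3)c2c1)#N.[Cl-:2]`. The drawing shows an SN2 attack on an alkyl halide by a tertiary amine. I read the drawing. The substrate carries a pyrrolidine ring, and its nitrogen N1 is bonded to three carbons. The chloroacetamide carries chlorine Cl2 on the methylene carbon C3. N1-C3 forms and C3-Cl2 breaks.

Now the reasoning from those structures. The forecaster reasoned that two neutral partners giving separated charges would be costly. It thought the carbonyl next to C3 would ease the attack. It expected the amide hydrogen and the hydroxyl group to help the departing chloride. It thought the tied-back ring on N1 would help too. It judged that the ring carbon on N1 would make the approach to C3 harder. It reasoned that the cyanoaryl ring would slightly reduce the nucleophilicity of N1. The forecaster concluded that these effects would balance into one figure for the barrier. For the geometry, it expected C3-Cl2 to be stretched beyond its normal length. It expected N1-C3 to be near its final length. The forecaster reasoned that the ring carbon on N1 would keep that bond longer.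

I turn to the calculation. The neural network potential OrbMol v2 yielded the geometries and energies. The scale is gas-phase electronic energy, from the two partners' complex, if nothing else is said. The height comes first, so I commit to it. The step faces a 34.0 kcal/mol barrier. The blind forecast of 22.0 kcal/mol for the barrier came out 12.0 kcal/mol too low. One starting conformer underlies the barrier.

Next I look at the bonds. The charges and the Wiberg bond orders were taken from GFN2-xTB. The transition state shows a bond order of 0.42 for N1-C3 at the saddle point, beside a bond order of 0.43 for C3-Cl2. Then the charge on each partner. The substrate has given up charge at the saddle point, and the chloroacetamide has taken up charge at the saddle point.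

Now the lengths, one bond at a time. I begin with the breaking bond. The calculation shows a C3-Cl2 separation of 1.78 Å at the start of the path, and next comes C3-Cl2 at 2.38 Å in the transition state. The forecast of 2.35 Å for C3-Cl2 came out 0.03 Å too short. I move to the forming bond. The optimised structures have N1-C3 measuring 1.53 Å at the end of the path, and beside it stands N1-C3 at 1.99 Å in the transition state. The forecast of 2.03 Å for N1-C3 came out 0.04 Å too long. Still, the bond is longer in the transition state than the guess of "near its final length" implied. The potential approximates ωB97M-V in def2-TZVPD.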